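Student: My drawing shows this reaction, `COC(=O)O[c:5]1nc[cH:1][n:9][n:3]1.c1coc([C:8]#[CH:7])c1>>COC(=O)O[c:5]1nc[cH:1][cH:7][c:8]1-c1ccco1.[N:9]#[N:3]`, and I cannot picture how it happens. What goes on at the transition state?

Tutor: Which of the two new carbon-carbon bonds has come further by the time the system reaches the transition state? Let us work towards that from the structures. Partner A is `COC(=O)O[c:5]1nc[cH:1][n:9][n:3]1`, which bears C1, N3, C5 and N9, and partner B is `[CH:7]#[C:8]c1ccco1`, which bears C7 and C8. The step drawn here, read from left to right, is a Diels-Alder reaction of a triazine or pyridazine with an alkyne in which dinitrogen leaves in the same kinetic step. From the saddle point the path followed at this level leads down to the aromatic ring and dinitrogen and passes the bicyclic adduct's geometry without stopping at a minimum.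

Now read the drawing. The ring of partner A has six members, and C5 and C1 stand opposite each other in it. C5 carries the carbonate group through oxygen, and C1 carries a hydrogen. In partner B, C8 carries the furan ring and C7 carries a hydrogen. So C5-C8 and C1-C7 form, C5-N3 and N9-C1 break, and N3 and N9 leave as dinitrogen.

The open questions come straight from that list. Do the two new bonds grow at one pace, or does one of them run ahead? Does the ring give up C5-N3 and N9-C1 at the pace of the new bonds? And which partner sends electrons to the other?

Take the electrons to begin with. The gap from the HOMO of partner A to the LUMO of partner B at B3LYP-D3(BJ)/def2-SVP, 6.0 eV, is larger than the gap from the HOMO of partner B to the LUMO of partner A at B3LYP-D3(BJ)/def2-SVP, 3.7 eV. By bond order is meant the Wiberg bond order in the IAO basis, by charge the IAO charge, at B3LYP-D3(BJ)/def2-SVP. In the calculation, partner B has given up 0.07 e of charge at the transition state, and partner A has taken up 0.07 e of charge at the transition state.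

Now to the saddle point itself. The optimised structure has lengths of 2.55 Å for C5-C8 and 1.92 Å for C1-C7 and 1.36 Å for C5-N3 and 1.40 Å for N9-C1 at the transition state. For the ring bonds, the starting values are a C5-N3 distance of 1.33 Å at the reactant end of the path and an N9-C1 distance of 1.33 Å.

How far has each bond moved in bond order? For the new bonds, C1-C7 has made 34% of its change in bond order at the transition state, and C5-C8 has made 14% of its change in bond order. C1-C7 is further along than C5-C8 at the transition state. For the ring bonds, C5-N3 has made 10% of its change in bond order at the transition state, and N9-C1 has made 20% of its change in bond order. Along the path C1-C7 changes before C5-N3, and along the path N9-C1 and C5-N3 change together. On average the four forming and breaking bonds stand at 19% of their change in bond order at the transition state, and this is an early transition state. Seen along the whole path, the path runs in two stages through a single transition state, with no minimum between them.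

How high is the climb, then? Energies are given in electronic energy at ωB97X-D/def2-TZVP//B3LYP-D3(BJ)/def2-SVP in the gas phase and a barrier is counted from the complex of the two partners, unless something else is named. The calculation gives a 32.4 kcal/mol barrier in electronic energy above the complex of the two partners at ωB97X-D/def2-TZVP//B3LYP-D3(BJ)/def2-SVP in the gas phase for this step.

What does each partner pay for reaching its shape at the saddle point? The electronic distortion energy of partner B at B3LYP-D3(BJ)/def2-SVP in the gas phase, 12.0 kcal/mol, is smaller than that of partner A, 23.2 kcal/mol.

Where does the step end? The path closes with a reaction energy of -98.7 kcal/mol in electronic energy between the minima at the two ends of the path at ωB97X-D/def2-TZVP//B3LYP-D3(BJ)/def2-SVP in the gas phase.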